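`C(C)(C)[NH:3][C@@H:5]1[C@H:2]([CH3:6])[O:4][C@H:9]([CH2:7][CH2:8]1)[O:1]CC#Cc1c(-c2ccccc2)oc2ccccc12`

The molecule holds a saturated six-membered ring with one oxygen and a benzofuran, whose five-membered oxygen ring is fused to a benzene ring and carries a phenyl ring. A chain of O1, a methylene and a triple bond joins C9 of the saturated ring to the benzofuran.

`C(C)(C)[NH:3][C@@H:5]1[C@H:2]([CH3:6])[O:4][C@H:9]([CH2:7][CH2:8]1)[O:1]CC#Cc1c(-c2ccccc2)oc2ccccc12`

The ring C5-C2-O4-C9-C7-C8 is the part that moves. No bond forms or breaks: this is a tetrahydropyran ring moving out of its chair. The isopropylamino group on C5, the methyl C6 on C2 and the arm on C9 are carried along with it. Coordinates and energies were computed with OrbMol v2, a neural network potential. N3 on C5 is equatorial, C6 on C2 is axial and O1 on C9 is equatorial in the starting chair.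

The forecaster started from the unsubstituted ring with one oxygen, with its crest and its twist-boat well above the chair, and then adjusted for a starting chair it judged not especially comfortable. The axial methyl C6, it reasoned, pressed against the axial hydrogens on C9 and C8, the short carbon-oxygen bonds tightened the contact with C9, and twisting was thought to splay C6 outward and lower both crest and end point. The equatorial O1 on C9 lacked the stabilising donation from a ring oxygen lone pair into the exocyclic carbon-oxygen bond, and a move towards a pseudoaxial position in the twist-boat promised to regain some of that overlap, helping the end point more than the crest. The bulky group on N3, beside the methyl, was judged to change little at first and perhaps to cost a little energy in the twist, while any contact from its hydrogen to O4 or O1 was thought to bring only a minor gain. The long arm with its benzofuran was expected simply to follow. The forecaster therefore settled on a slightly reduced barrier and a clearly reduced endothermicity.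

The potential approximates ωB97M-V in def2-TZVPD. The calculation then traced the ring along one path. From the chair the ring goes over to a twist-boat. In the chair the total pucker of the ring is 0.56 Å, at the saddle point 0.53 Å, in the twist-boat 0.69 Å. Barriers count from the starting form, in gas-phase electronic energy. The ring makes a climb of 5.0 kcal/mol to the saddle point. The path was traced from one starting conformer. On the barrier the forecaster named 8.8 kcal/mol, which is 3.8 kcal/mol too high. The step ends 2.9 kcal/mol below its start. The guess for end minus start, 3.4 kcal/mol, ended up 6.3 kcal/mol too high. The profile is completed by a barrier of 7.9 kcal/mol for the way back. The step ends before the opposite chair, which was not computed. Whether this chair is the lower of the two was not computed.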